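The forecaster in this case worked from a drawing and a short list. It saw the reaction `Clc1ccc[n:8]c1.C[C@:3]1(C(F)(F)F)[O:9][O:4]1>>Clc1ccc[n+:8]([O-:9])c1.C[C:3](C(F)(F)F)=[O:4]`. It also had the bonds that change, the level, the medium and the questions put to it, and it had no number of the calculation to work from.

The step drawn here, read from left to right, is an oxidation of a pyridine at nitrogen to its N-oxide by a dioxirane. In the drawn structures, partner A is `Clc1ccc[n:8]c1`, which bears N8, and partner B is `C[C:3]1(C(F)(F)F)[O:9][O:4]1`, which bears C3, O4 and O9. Partner A is a pyridine ring with a chlorine on it, and N8 is its ring nitrogen. Partner B is a three-membered ring of one carbon and two oxygen atoms. The carbon C3 bears a methyl group and a trifluoromethyl group, and O9 and O4 are bonded to each other and to C3. As drawn, N8-O9 forms, O9-O4 breaks, O9-C3 breaks, and O4-C3 rises to a double bond. The products are the N-oxide `[O-][n+]1cccc(Cl)c1` and the ketone `CC(=O)C(F)(F)F`. Three matters stay open from the drawing alone: the height of the barrier, the lengths of the changing bonds at the transition state, and the place of that transition state along the path.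

The forecaster pictured N8 as the nucleophile and the peroxide oxygen O9 as the electrophile. It reasoned that the trifluoromethyl group on C3 should make the peroxide oxygens strongly electrophilic. The forecaster argued that the chlorine on partner A should lessen the nucleophilicity of N8 to a moderate degree. It concluded that the barrier would come from the balance of these two effects. The forecaster reasoned that so reactive an oxidant in a strongly downhill step should give an early transition state. It expected N8-O9 to be still long at that point. The forecaster expected O9-C3 to stay close to its ring value, since it pictured the carbonyl forming only once the peroxide had given way.

The energies come next. Here the level is PBE0-D3(BJ)/def2-TZVP//B3LYP-D3(BJ)/def2-SVP in the gas phase, energies are told in electronic energy and a barrier is measured from the separated molecules, save where something else is named. In the calculation, with the saddle point and the minima on both sides kept as optimised at B3LYP-D3(BJ)/def2-SVP, the barrier in electronic energy above the separated molecules in the gas phase comes to 3.4 kcal/mol at B3LYP-D3(BJ)/def2-SVP, 4.0 kcal/mol at B3LYP-D3(BJ)/6-31G(d), 14.4 kcal/mol at M06-2X/6-311+G(d,p), 7.8 kcal/mol at PBE0-D3(BJ)/def2-SVP and 10.0 kcal/mol at PBE0-D3(BJ)/def2-TZVP. The blind forecast of 10.0 kcal/mol for the barrier in electronic energy above the separated molecules at PBE0-D3(BJ)/def2-TZVP//B3LYP-D3(BJ)/def2-SVP in the gas phase was exactly right, which counts as a hit. Between the two sides of the step the computed energies give a -31.2 kcal/mol reaction energy at PBE0-D3(BJ)/def2-TZVP//B3LYP-D3(BJ)/def2-SVP in the gas phase, in electronic energy, between the separate, relaxed molecules of the two sides.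

The saddle point itself is characterised by a single imaginary frequency of 394i cm-1. Its optimised structure has an N8-O9 distance of 1.79 Å at the transition state. The forecast of 2.05 Å for N8-O9 was 0.26 Å too long. The ring bond O9-C3 starts from an O9-C3 distance of 1.37 Å at the reactant end of the path and then stands at an O9-C3 distance of 1.45 Å at the transition state. The forecast of 1.52 Å for O9-C3 was 0.07 Å too long, which counts as a hit. The peroxide bond O9-O4 goes from an O9-O4 distance of 1.50 Å at the reactant end of the path to an O9-O4 distance of 1.94 Å at the transition state.

The energy of the saddle point can also be divided between the partners. The 1.6 kcal/mol of electronic energy to distort partner A, the 31.3 kcal/mol of electronic energy to distort partner B and the electronic interaction energy of -29.5 kcal/mol between them add up to the barrier of 3.4 kcal/mol in electronic energy above the separated molecules at B3LYP-D3(BJ)/def2-SVP in the gas phase. The frontier orbitals of the two partners offer two pairings. The gap from the HOMO of partner B to the LUMO of partner A at B3LYP-D3(BJ)/def2-SVP, 7.0 eV, is larger than the gap from the HOMO of partner A to the LUMO of partner B at B3LYP-D3(BJ)/def2-SVP, 5.8 eV. The same saddle point can also be placed in a continuum medium. The barrier, counted from the separated molecules, falls by 6.6 kcal/mol on the way from the gas phase into the SMD (solvation model based on density) continuum model of acetonitrile, at B3LYP-D3(BJ)/def2-SVP, in electronic energy. For the second solvent, the barrier, counted from the separated molecules, falls by 3.1 kcal/mol on the way from the gas phase into the SMD (solvation model based on density) continuum model of toluene, at B3LYP-D3(BJ)/def2-SVP, in electronic energy.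

The remaining question is the place of the saddle point along the path, and lengths alone leave it open. By bond order is meant the Wiberg bond order in the IAO basis, by charge the IAO charge, at B3LYP-D3(BJ)/def2-SVP. The charge of each partner can be followed to the saddle point. Partner A has given up 0.50 e of charge at the transition state, and partner B has taken up 0.50 e of charge at the transition state. For the three bonds on the drawn list, the computed structure carries a bond order of 0.51 for N8-O9 at the transition state, a bond order of 0.44 for O9-O4 and a bond order of 0.83 for O9-C3. For O4-C3 the figure is a bond order of 1.15 for O4-C3. Measured against both ends of the path, N8-O9 has covered 40% of the way to its product bond order. In the same terms, O9-O4 has covered 55% of the way to its product bond order. The ring bond completes the set: O9-C3 has covered 13% of the way to its product bond order. On average the three forming and breaking bonds stand at 36% of their change in bond order. The blind forecast that the transition state would be early holds: this is an early transition state.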